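`C=C[N:3]=[N+:7]=[N-:9].CC(C)OC[C:1]#[CH:4]`

A vinyl group sits on N3 of the azide and a methylene carbon on C1 of the alkyne in `C=C[N:3]=[N+:7]=[N-:9].CC(C)OC[C:1]#[CH:4]>>C=C[n:3]1[n:7][n:9][cH:4][c:1]1COC(C)C`. The step drawn here, read from left to right, is a 1,3-dipolar cycloaddition of an azide to an alkyne. The azide is a chain of three nitrogens, N3, N7 and N9, with a formal positive charge on the central N7 and a formal negative charge on the terminal N9. The vinyl carbon is the only substituent on this chain. The alkyne has its triple bond C1-C4 at the end of the carbon chain: C4 bears one hydrogen, and the methylene carbon on C1 is joined through an ether oxygen to an isopropyl group. N3-C1 forms between the two atoms that carry carbon substituents, and N9-C4 forms between the terminal nitrogen and the hydrogen-bearing carbon. These two new bonds close a five-membered ring of N3, N7, N9, C4 and C1, a triazole. N7-N9, drawn double in the azide, and C1-C4 are both ring bonds of the product, which carries no formal charges as drawn. Every barrier is taken from the separated molecules; no structure was relaxed in a solvent model: each such model acts on the gas-phase geometries as they are; one level serves throughout, B3LYP-D3(BJ)/def2-SVP, and the energies are electronic. For this step a barrier of 10.4 kcal/mol in the gas phase stands beside one of 13.1 kcal/mol in a conductor-like polarizable continuum model of acetonitrile; the shift with the change of medium is +2.7 kcal/mol. Looking at all 486 counted steps of this class, the shifts centre on a median of +2.0 kcal/mol, with eight of ten inside +1.0 kcal/mol to +3.1 kcal/mol; this step belongs to those counted and lies within that span. Where a further step of this class comes in, the barrier in the conductor-like model of acetonitrile is estimated as the one in the gas phase plus 2.0 kcal/mol, plus or minus 1.1 kcal/mol, the farthest that the span runs from its median; the margin is as wide as the shift scatters in the class and says nothing of a model's accuracy; at 1.1 kcal/mol the margin is over half of the median's 2.0 kcal/mol: the rule says which way the barrier shifts rather than how far. On the present step 10.4 kcal/mol plus 2.0 kcal/mol comes out at 12.4 kcal/mol, beside 13.1 kcal/mol computed in the conductor-like model of acetonitrile, so that 0.7 kcal/mol lies between the two, inside the margin; with nothing added the gap would be 2.7 kcal/mol. B3LYP-D3(BJ)/def2-SVP puts this step's gas-phase barrier too low: on the same geometries ωB97M-V/def2-TZVP gives 18.0 kcal/mol.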